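`CC(C)O[C:5]([O:8][CH2:6][CH:9]=[CH2:7])=[CH2:1]`

Notes to self, allyl ketene acetal rearrangement. One bond has to be made, C1-C7, and one has to go, O8-C6. The reaction as drawn is `CC(C)O[C:5]([O:8][CH2:6][CH:9]=[CH2:7])=[CH2:1]>>CC(C)O[C:5](=[O:8])[CH2:1][CH2:7][CH:9]=[CH2:6]`.

Reading the starting material `CC(C)O[C:5]([O:8][CH2:6][CH:9]=[CH2:7])=[CH2:1]`: C5 carries two oxygens. One belongs to the isopropoxy group, which is a spectator in this step. The second is O8, and O8 holds the allyl chain through C6. C5 is also double-bonded to the terminal methylene C1. The allyl chain runs C6, C9, C7, with the double bond drawn between C9 and C7.

In the product `CC(C)O[C:5](=[O:8])[CH2:1][CH2:7][CH:9]=[CH2:6]` the methylene C1 is joined to C7, and O8 has let go of C6. The remaining four changes can be read off the drawings. C5-O8 rises to a double bond, which gives the ester carbonyl. C6-C9 rises to a double bond, which gives the new terminal alkene. C1-C5 drops to a single bond. C9-C7 drops to a single bond. The reacting atoms C1, C5, O8, C6, C9 and C7 form a ring of six atoms at the transition state, and the computed shape of that ring is a boat.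

Questions to carry along the path. How high is the barrier? Where on the path does the transition state lie? Do C1-C7 and O8-C6 change together, or one after the other? Is there any stop on the way?

Conventions, so that I do not mix things up later: the level is B3LYP-D3(BJ)/def2-SVP in the gas phase and the energies are given in electronic energy, unless something else is named; a barrier is counted from the minimum at the reactant end of the path. Also, the bond orders are of Wiberg's kind, in the IAO basis.

Start at the reactant end and look at the two ends that must meet, C1 and C7, and at the carbon-oxygen bond that holds the allyl group. In the calculation, at 1% of the stretch of the path in which the bonds change the electronic energy at B3LYP-D3(BJ)/def2-SVP in the gas phase is 10.9 kcal/mol above the minimum at the reactant end of the path, with C1-C7 at 2.88 Å (bond order 0.03), O8-C6 at 1.48 Å (0.86).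

Next thing to find is the top of the profile. The transition state comes at 36% of the stretch of the path in which the bonds change. The same two bonds are the ones to read there: at 36% of the stretch of the path in which the bonds change the electronic energy at B3LYP-D3(BJ)/def2-SVP in the gas phase is 21.1 kcal/mol above the minimum at the reactant end of the path, with C1-C7 at 2.54 Å (bond order 0.24), O8-C6 at 1.88 Å (0.47). The climb to this saddle point comes out as a barrier in electronic energy above the minimum at the reactant end of the path at B3LYP-D3(BJ)/def2-SVP in the gas phase that comes to 21.1 kcal/mol. A single-point energy on the same geometries yields a barrier in electronic energy above the minimum at the reactant end of the path at ωB97M-V/def2-TZVP//B3LYP-D3(BJ)/def2-SVP in the gas phase that comes to 26.2 kcal/mol.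

Now the product side of the saddle point. What to check is how things stand between C1 and C7, and what remains between O8 and C6. Computed, at 75% of the stretch of the path in which the bonds change the electronic energy at B3LYP-D3(BJ)/def2-SVP in the gas phase is 2.1 kcal/mol above the minimum at the reactant end of the path, with C1-C7 at 2.04 Å (bond order 0.74), O8-C6 at 2.27 Å (0.08).

On the question of a stop along the way, the path runs in one stage.

That leaves the sequence of the two bond changes, where the computed bond orders settle it: along the path C1-C7 lags behind O8-C6.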